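The groups on the reacting atoms can be read straight off the drawing, `C/[N+:5]([CH2-:1])=[CH:7]/C#N.CS(=O)(=O)/[CH:4]=[CH:2]/C>>CS(=O)(=O)[C@H:4]1[C@@H:7](C#N)[N:5](C)[CH2:1][C@@H:2]1C`: a cyano group on C7, a methyl group on N5, a methylsulfonyl group on C4 and a methyl group on C2, while C1 carries only its two hydrogens. As drawn, from left to right, this step is a 1,3-dipolar cycloaddition of an azomethine ylide to an alkene.

The ylide, `C/[N+:5]([CH2-:1])=[CH:7]/C#N`, is a chain of three atoms, C1, N5 and C7. C1 is a methylene end with a formal negative charge. N5 holds the formal positive charge, its methyl group and a double bond to C7, and C7 bears one hydrogen beside its cyano group. The two ends of the chain therefore differ: a plain methylene at one end, a cyano-bearing carbon at the other.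

The alkene, `CS(=O)(=O)/[CH:4]=[CH:2]/C`, also has two different carbons. C4 bears one hydrogen and the sulfur of the methylsulfonyl group, and C2 bears one hydrogen and a methyl group. As drawn, these two groups stand trans across the double bond. The sulfur carries two oxygens and a methyl group of its own, and it is attached to the alkene through C4 alone.

Two new carbon-carbon bonds join the molecules. C7-C4 forms between the cyano-bearing end of the ylide and the sulfonyl-bearing alkene carbon. C1-C2 forms between the methylene end and the methyl-bearing alkene carbon. The C4-C2 double bond drops to a single bond, and so does the N5-C7 double bond.

The product, `C[C@H:2]1[CH2:1][N:5](C)[C@H:7](C#N)[C@@H:4]1S(C)(=O)=O`, holds a new five-membered ring with one nitrogen, a pyrrolidine, and has no formal charge left in it. C2, C4 and C7 are now stereocentres, each with one hydrogen and its own group.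

Barriers from the complex of the two partners, in electronic energy, in the gas phase, on geometries optimised at B3LYP-D3(BJ)/def2-SVP. The path computed for this step runs through the exo saddle point. The two molecules first bind to a complex that lies 9.4 kcal/mol below them at B3LYP/def2-SVP; from the separated molecules the saddle point stands at 10.5 kcal/mol: the barriers here count from the complex, where the climb starts. Keep basis-set superposition in mind: with a double-zeta basis, partners that sit close use each other's basis functions, so the complex and the saddle point both come out a few kcal/mol too low relative to the separated molecules. This step's barrier reads 19.9 kcal/mol at B3LYP/def2-SVP and 14.5 kcal/mol at B3LYP-D3(BJ)/def2-SVP, a move by -5.4 kcal/mol. The class's own record, 308 steps computed alike: a median move of -2.1 kcal/mol, eight of ten from -3.2 kcal/mol to -1.3 kcal/mol: this step lies under the lower end of that span. For a next step of this class computed alike: add the class's median to the barrier at B3LYP/def2-SVP and allow for 1.1 kcal/mol: in eight of ten or more of these steps the sum lay that near the barrier at B3LYP-D3(BJ)/def2-SVP. This step's own sum, 17.8 kcal/mol, misses its barrier at B3LYP-D3(BJ)/def2-SVP by 3.3 kcal/mol: more than the allowance; with nothing added the two barriers lie 5.4 kcal/mol apart; this step is one of the 308 steps counted.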